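I begin with the drawing. Here is the step: `n1(C2CC[N:5](CC2)CC)cc(-c2[nH]c(on2)=O)nn1.Fc1ccc(cc1)[CH2:8][Br:3]>>CC[N@+:5]1([CH2:8]c2ccc(F)cc2)CC[C@H](n2cc(-c3noc(=O)[nH]3)nn2)CC1.[Br-:3]`

The substrate holds N5, and the fluorobenzyl bromide holds C8 and Br3. N5 is a ring nitrogen. It carries an ethyl group and two ring carbons, and it bears no hydrogen. The triazole, with its oxadiazolone, stands on the ring carbon opposite N5. C8 is a methylene carbon. It carries Br3 and a benzene ring, and the fluorine stands para to C8 on that ring.

As drawn, the step is a substitution of halide by a tertiary amine.

Now I list the changes. N5-C8 forms. C8-Br3 breaks. In the product N5 carries four carbons and a positive charge, and bromide stands apart as an anion. C8 keeps its benzene ring and its two hydrogens.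

I need the geometry. What does the breaking bond look like on the reactant side? There I have C8-Br3 of length 1.96 Å at the start of the path. On the product side I have an N5-C8 distance of 1.53 Å at the path's end. What lies between these two pictures? The saddle point has an N5-C8 distance of 1.98 Å and C8-Br3 at 2.58 Å at the saddle point. Do N5, C8 and Br3 stand in a line there? The computation returns N5-C8-Br3 at 160° at the saddle point.

Next comes the bonding. For these numbers, GFN2-xTB gave both the charges and the Wiberg bond orders. How far has each bond changed at the saddle point? The computed structure shows N5-C8 with a bond order of 0.36 in the transition state and C8-Br3 with a bond order of 0.45.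

Which partner gives charge, and which takes it? In this structure, the substrate has given up charge at the saddle point, and the fluorobenzyl bromide has taken up charge at the transition state.

One question remains, and it concerns the height of the step.

The neural network potential OrbMol v2 supplied coordinates and energies.

For that height, the scale is gas-phase free energy (low modes treated after Grimme, 298 K, 1 atm), from the separate molecules, unless said otherwise.

How high is it? The computation returns a barrier that comes to 36.0 kcal/mol. One initial conformer stands behind the barrier. The potential imitates ωB97M-V with def2-TZVPD.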